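`C/[CH:7]=[CH:5]/[CH:4]=[CH2:1].CN(C)C(=O)[CH:3]=[CH2:2]>>CN(C)C(=O)[C@@H:3]1[C@H:7](C)[CH:5]=[CH:4][CH2:1][CH2:2]1`

`C/[CH:7]=[CH:5]/[CH:4]=[CH2:1].O=[N+]([O-])[CH:3]=[CH2:2]>>C[C@@H:7]1[CH:5]=[CH:4][CH2:1][CH2:2][C@@H:3]1[N+](=O)[O-]`

The two reactions shown share their class: either one, taken from left to right as drawn, is a Diels-Alder reaction.

One group is swapped: the dimethylcarbamoyl member carries a dimethylcarbamoyl group on C3, bonded through its carbonyl carbon, and the nitro member carries a nitro group on C3, bonded through its nitrogen. On the left of each reaction stand two molecules: the open-chain diene, with its four-carbon run C1, C4, C5, C7 and a methyl group on C7, and the alkene C2-C3 that bears the changed group. On the right stands one molecule, a six-membered carbon ring running C1, C2, C3, C7, C5, C4. Two bonds are new on the right in both members, C1-C2 and C7-C3. No link between two atoms is gone outright. C1-C4, C5-C7 and C2-C3 each drop to a single bond, and C4-C5 rises to a double bond. The changed group stands directly on C3 on both sides, an atom whose bonds change: on the left on a carbon of the alkene, on the right on a ring carbon with C2 and C7 as neighbours.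

Neither the kind of energy nor the medium changes: each number is an electronic reaction energy in the gas phase; a difference of 1.0 kcal/mol or less is too close to call; above that, the lower reaction energy is the more negative or less positive one; reactants and products keep the structures optimised at B3LYP-D3(BJ)/def2-SVP, at whichever level their energy is computed; both reaction energies are defined alike: the difference between the separate, relaxed molecules of the two sides, with the left-hand side subtracted.

The reaction energies at B3LYP-D3(BJ)/def2-SVP are -43.8 kcal/mol (the dimethylcarbamoyl member) and -48.4 kcal/mol (the nitro member); the two differ by 4.6 kcal/mol, with the nitro member the lower.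

The dimethylcarbamoyl member has a reaction energy of -36.2 kcal/mol at B3LYP-D3(BJ)/def2-TZVP, the nitro member one of -40.3 kcal/mol; the difference comes to 4.1 kcal/mol, and the lower value belongs to the nitro member.

On paper, the nitro member's reaction forwards and the dimethylcarbamoyl member's backwards add up to an exchange, whose energy is the nitro member's reaction energy less the dimethylcarbamoyl member's.

The step from B3LYP-D3(BJ)/def2-SVP to B3LYP-D3(BJ)/def2-TZVP changes the reaction energy of the dimethylcarbamoyl member by +7.6 kcal/mol and that of the nitro member by +8.1 kcal/mol; the difference between the two changes by 0.5 kcal/mol, from -4.6 kcal/mol to -4.1 kcal/mol.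

From 3,825 reactions of this class 3,580 pairs were formed and counted: this change of level shifts a reaction energy by 7.7 kcal/mol and the difference within a pair by 0.4 kcal/mol, median sizes; in eight pairs out of ten the difference changes by at most 0.9 kcal/mol; of 2,304 pairs with a lower member at B3LYP-D3(BJ)/def2-SVP, that member is still the lower at B3LYP-D3(BJ)/def2-TZVP in 2,049, the other one in 27, and the call is too close in 228; that count includes this pair.

Given a further pair from this class, the difference at B3LYP-D3(BJ)/def2-SVP serves as the estimate at B3LYP-D3(BJ)/def2-TZVP, to within 0.9 kcal/mol eight times out of ten; the ranking is kept in 2,049 of 2,304 ranked pairs; one reaction energy alone shifts by 7.7 kcal/mol in the median, at least double the 0.4 kcal/mol of a difference; the counts compare one setting with the other and give no verdict on either level.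

For this pair the rule is off by 0.5 kcal/mol, a miss within the 0.9 kcal/mol that covers eight pairs in ten; at B3LYP-D3(BJ)/def2-SVP as at B3LYP-D3(BJ)/def2-TZVP, the lower reaction energy belongs to the nitro member.

How often such an estimate holds was counted on some computed cases of the class; for further cases it may hold less often.

The reaction energies are better taken from ωB97M-V/def2-TZVP, which on the same geometries gives -45.4 kcal/mol for the dimethylcarbamoyl member and -49.5 kcal/mol for the nitro member.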